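Both reactions use the same aldehyde, `O=CC1OCCO1`, and both add its carbonyl group across a furan ring. The labels stand in the methylthio reaction as drawn: `CS[c:2]1o[cH:6][cH:9][cH:7]1.C1COC([CH:8]=[O:4])O1>>CS[C@@:2]12O[C@@H:6]([CH:9]=[CH:7]1)[O:4][C@H:8]2C1OCCO1`. Two bonds form, C2-C8 and C6-O4, and these labels mean the same in the ethyl reaction. In the drawn product, C2-C7, C9-C6 and C8-O4 each drop to a single bond, and C7-C9 rises to a double bond. The ring oxygen of the furan ends up as a bridge between C2 and C6.

What differs between the two reactions? One group on C2: a methylthio group in `CS[c:2]1[cH:7][cH:9][cH:6]o1`, an ethyl group in `CC[c:2]1[cH:7][cH:9][cH:6]o1`. C2 gains a bond in the reaction, and the changed group sits directly on that reacting atom. What does this exchange do to the barrier? How far has each new bond come at the transition state? Where does each reaction end?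

The barrier comes first. For the energies in this account, unless something else is named, barriers are counted from the separated molecules and given in electronic energy, in the gas phase, at ωB97M-V/def2-TZVP//B3LYP-D3(BJ)/def2-SVP. The calculation then gives a direct answer: going from the ethyl member to the methylthio member raises the barrier in electronic energy above the separated molecules at ωB97M-V/def2-TZVP//B3LYP-D3(BJ)/def2-SVP in the gas phase by 2.6 kcal/mol, from 18.0 kcal/mol to 20.6 kcal/mol.

Now to the transition state of each member. Bond orders are Wiberg bond orders in the IAO basis, at B3LYP-D3(BJ)/def2-SVP. The changed group stands on C2. The bond to ask about is C2-C8, which ends on that atom, and then the mean progress of the two forming bonds. How do the members compare here? The two members are about the same in the mean share of their change in bond order that the two forming bonds have made and the share of its change in bond order that C2-C8 has made, all at the transition state.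

The other forming bond, C6-O4, shares no atom with C2. How far has it come in each member? In the calculation, C6-O4 has covered 38% of the way to its product bond order at the transition state of the ethyl member, and C6-O4 has covered 43% of the way to its product bond order at the transition state of the methylthio member. Within the ethyl member, the two forming bonds can be set side by side: at the transition state of the ethyl member, C2-C8 is further along than C6-O4.

How evenly do the two bonds change? Here the synchronicity at the transition state of the methylthio member, 0.81, is larger than that at the transition state of the ethyl member, 0.74.

Where on the path does the saddle point lie? The computed paths place it like this: the transition state is central in both members.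

Where does each step end? The reaction energy in electronic energy between the separate, relaxed molecules of the two sides at ωB97M-V/def2-TZVP//B3LYP-D3(BJ)/def2-SVP in the gas phase for the ethyl member, -3.2 kcal/mol, and that for the methylthio member, -3.4 kcal/mol, are about the same.

Last comes the pair of barriers from the geometry calculation, where the barrier in electronic energy above the separated molecules at B3LYP-D3(BJ)/def2-SVP in the gas phase for the methylthio member, 18.1 kcal/mol, is higher than that for the ethyl member, 15.2 kcal/mol.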